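What could the forecaster see, and what was hidden from it? It had the two drawn structures, the list of bonds that change, and the level and medium of the calculation. It had no energy, no length and no bond order.

What do the structures show? The reactant is `C[C:5]1(C)C[CH:2]=[C:3](N)[C:9]1=O`, a ring of five atoms in which C5 carries two methyl groups and is bonded to the carbonyl carbon C9. C3 carries the amino group and is drawn with a double bond to C2. The product is `C[C:5]1(C)C[CH:2]1[C:3](N)=[C:9]=O`. Between the two pictures C5-C2 forms and C5-C9 breaks. C9-C3 rises to a double bond, and C3-C2 drops to a single bond. The product holds a ring of three atoms, with a ketene group attached to it. The reacting atoms C5, C2, C3 and C9 make a ring of four atoms at the transition state.

How did the forecaster reason toward the energy? The forecaster reasoned that a comfortable ring is given up for a small one. It reasoned that the link between the amino-substituted alkene and the carbonyl group is exchanged for a poorer arrangement. The product should therefore lie above the reactant. The forecaster held that the shift of an alkyl group across an allylic unit is costly in itself. It thought that the two methyl groups on C5 would help the cleavage, and that the amino group on C3 would ease the cost somewhat. The barrier was still expected to be high.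

How did it reason toward the geometry? The forecaster argued that a product lying above the reactant should give a late transition state. It expected the new bond from C5 to be fairly short there. It expected the old bond from C5 to be stretched past the breaking point, and that this distance would be the longer of the two.

What does the calculation give for the geometry? The saddle point shows 2.04 Å for C5-C2 and 2.36 Å for C5-C9 at the transition state.

How far have the bonds changed there? A word on the measures is needed: charges are IAO charges and bond orders are Wiberg bond orders in the IAO basis, at B3LYP-D3(BJ)/def2-SVP on the data set's geometries. On the new bond, C5-C2 stands at 51% of its change in bond order at the transition state. On the old one, C5-C9 stands at 74% of its change in bond order. As an average, the two forming and breaking bonds have made 62% of their change in bond order on average. The other two bonds of the four-membered ring appear as C9-C3 with a bond order of 1.47 and C3-C2 with a bond order of 1.17.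

How high is the barrier? On the convention: what follows is electronic energy at B3LYP-D3/TZVP in the gas phase wherever nothing else is named, with each barrier counted from the reactant as the data set optimised it on its own. The energies are the RGD1 data set's own, at B3LYP-D3/TZVP; the set assigned the saddle point to this reaction with a trained classifier and reports no path followed from it at a DFT level; bond orders and charges are ours, at B3LYP-D3(BJ)/def2-SVP on the data set's geometries. The calculation gives an 85.5 kcal/mol barrier in electronic energy at B3LYP-D3/TZVP in the gas phase (above the reactant as the data set optimised it on its own). For the two sides it gives a reaction energy of 43.9 kcal/mol in electronic energy at B3LYP-D3/TZVP in the gas phase (between the molecules of the two sides, each as the data set optimised it on its own). For the way back it gives a reverse barrier of 41.6 kcal/mol in electronic energy at B3LYP-D3/TZVP in the gas phase (above the product as the data set optimised it on its own).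

What became of each guess? On the barrier: the blind forecast of 48.0 kcal/mol for the barrier in electronic energy at B3LYP-D3/TZVP in the gas phase (above the reactant as the data set optimised it on its own) came out 37.5 kcal/mol too low. On the position of the saddle point: the blind forecast that the transition state would be late holds: the saddle point is late. On the forming bond: the blind forecast of 2.05 Å for C5-C2 at the transition state came out 0.01 Å too long, which counts as a hit. On the breaking bond: the forecast of 2.25 Å for C5-C9 came out 0.11 Å too short, which counts as a hit.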